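Let us read the board first. In `C/[N:4]=[N+:2](/C)[O-:9]` a methyl group sits on N4 and another on N2. N2 also carries O9, with the positive formal charge on N2 and the negative one on O9. In `C[C:7]#[CH:5]` C7 bears a methyl group and C5 bears a hydrogen. The new bonds are N4-C7 and O9-C5. N4-N2 drops to a single bond, and C7-C5 drops to a double bond. The drawn product `CC1=CON(C)N1C` is a five-membered ring.

What should such a step cost? The forecaster judged this dipole sluggish, with a strongly stabilized charge separation. It reasoned that the two methyl groups do not help polarize it. The forecaster argued that propyne is an unactivated alkyne. The forecaster expected a large frontier-orbital gap in both partners. Bending the alkyne and pyramidalizing the two nitrogens should cost distortion energy before the bonds are made. The forecaster concluded that the step should be a reluctant one. For the overall energy, the forecaster reasoned that two new sigma bonds replace two pi bonds and that a carbon-carbon double bond remains. The forecaster expected a downhill reaction limited by the weak nitrogen-oxygen and nitrogen-nitrogen single bonds of the ring.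

Before we write any energy, one convention: unless something else is named, an energy here is an electronic energy at ωB97M-V/def2-TZVP on geometries from B3LYP-D3(BJ)/def2-SVP in the gas phase, and a barrier is counted from the separated molecules. The saddle point then comes out with a barrier of 29.4 kcal/mol in electronic energy above the separated molecules at ωB97M-V/def2-TZVP//B3LYP-D3(BJ)/def2-SVP in the gas phase. The blind forecast of 27.0 kcal/mol for the barrier in electronic energy above the separated molecules at ωB97M-V/def2-TZVP//B3LYP-D3(BJ)/def2-SVP in the gas phase came out 2.4 kcal/mol too low. For the whole step the calculation finds a reaction energy of -31.1 kcal/mol in electronic energy between the separate, relaxed molecules of the two sides at ωB97M-V/def2-TZVP//B3LYP-D3(BJ)/def2-SVP in the gas phase. The blind forecast of -18.0 kcal/mol for the reaction energy in electronic energy between the separate, relaxed molecules of the two sides at ωB97M-V/def2-TZVP//B3LYP-D3(BJ)/def2-SVP in the gas phase came out 13.1 kcal/mol too high.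

Now we keep this one saddle point and go through the kinds of energy. Zero-point energy is our first stop, and there we write a barrier of 30.6 kcal/mol in electronic energy with zero-point energy above the separated molecules at ωB97M-V/def2-TZVP//B3LYP-D3(BJ)/def2-SVP in the gas phase. Enthalpy comes next, with a barrier of 29.8 kcal/mol in enthalpy above the separated molecules at ωB97M-V/def2-TZVP//B3LYP-D3(BJ)/def2-SVP in the gas phase. Then the harmonic treatment brings us to a barrier of 42.2 kcal/mol in free energy (harmonic, 1 atm) above the separated molecules at ωB97M-V/def2-TZVP//B3LYP-D3(BJ)/def2-SVP in the gas phase. The treatment of low modes after Grimme places the entropy of each vibration between that of a harmonic oscillator and that of a free rotor, the softer the vibration the closer to the rotor, while zero-point energy and enthalpy stay harmonic. With that treatment we reach a barrier of 42.3 kcal/mol in free energy (low modes after Grimme, 1 atm) above the separated molecules at ωB97M-V/def2-TZVP//B3LYP-D3(BJ)/def2-SVP in the gas phase. Now the standard state: the harmonic modes give a barrier of 40.3 kcal/mol in free energy (harmonic, 1 M) above the separated molecules at ωB97M-V/def2-TZVP//B3LYP-D3(BJ)/def2-SVP in the gas phase. The Grimme treatment in that same state gives a barrier of 40.4 kcal/mol in free energy (low modes after Grimme, 1 M) above the separated molecules at ωB97M-V/def2-TZVP//B3LYP-D3(BJ)/def2-SVP in the gas phase.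

We turn to the level of theory, on the same geometries. The barrier in electronic energy above the separated molecules in the gas phase, always with the saddle point and the minima on both sides as optimised at B3LYP-D3(BJ)/def2-SVP, comes to 24.0 kcal/mol at B3LYP-D3(BJ)/def2-SVP, 22.7 kcal/mol at B3LYP-D3(BJ)/6-31G(d), 26.8 kcal/mol at PBE0-D3(BJ)/def2-TZVP, 32.0 kcal/mol at ωB97X-D/def2-TZVP and 29.4 kcal/mol at ωB97M-V/def2-TZVP. Taking the other levels in turn, set against B3LYP-D3(BJ)/def2-SVP, B3LYP-D3(BJ)/6-31G(d)//B3LYP-D3(BJ)/def2-SVP lowers the barrier, counted from the separated molecules, by 1.4 kcal/mol, both in electronic energy in the gas phase. Next, set against B3LYP-D3(BJ)/def2-SVP, PBE0-D3(BJ)/def2-TZVP//B3LYP-D3(BJ)/def2-SVP raises the barrier, counted from the separated molecules, by 2.8 kcal/mol, both in electronic energy in the gas phase. Finally, set against B3LYP-D3(BJ)/def2-SVP, ωB97X-D/def2-TZVP//B3LYP-D3(BJ)/def2-SVP raises the barrier, counted from the separated molecules, by 8.0 kcal/mol, both in electronic energy in the gas phase.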